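`N[C:6](=O)[CH:2](C(O)[C:8](O)=[O:7])[NH2:4]`

Two bonds form in this reaction, C8-C6 and O7-H4, and two break, C2-C6 and N4-H4. Which other reactions change the same bonds, and what can they tell about the height of this barrier?

The case itself comes before that question. The reactant is `N[C:6](=O)[CH:2](C(O)[C:8](O)=[O:7])[NH2:4]`. C2 carries the amino nitrogen N4, the amide carbon C6 and a carbon with a hydroxyl group, which in turn is joined to the acid carbon C8. The product is `[H]/[N:4]=[CH:2]/C(O)[C:8](O)([OH:7])[C:6](N)=O`. The amide group has left C2 and now stands on C8. H4 has left N4 and now stands on O7. C2-N4 rises to a double bond, and C8-O7 drops to a single bond. So an amino acid amide has turned into an imine whose former acid carbon bears two hydroxyl groups and the amide.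

What shape does the saddle point take? The reacting atoms form a ring of six atoms: C2, N4, H4, O7, C8 and C6.

How high is the climb, and where does the path end? As a convention, energies are given in electronic energy at ωB97M-V/def2-TZVP//B3LYP-D3(BJ)/def2-SVP in the gas phase, unless something else is named, and a barrier is counted from the minimum at the reactant end of the path. For the migration of the amide group with the shift of H4, the calculation finds a barrier of 72.5 kcal/mol in electronic energy above the minimum at the reactant end of the path at ωB97M-V/def2-TZVP//B3LYP-D3(BJ)/def2-SVP in the gas phase. The product end of the path lies at a reaction energy of 21.6 kcal/mol in electronic energy between the minima at the two ends of the path at ωB97M-V/def2-TZVP//B3LYP-D3(BJ)/def2-SVP in the gas phase.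

Now the relatives. What do the members share?

The members of the class share this much: C8-C6 and O7-H4 form, C2-C6 and N4-H4 break, and C2-N4 and C8-O7 change their bond order, from one reactant molecule, in the RGD1 data set, computed anew at B3LYP-D3(BJ)/def2-SVP. Nothing else is shared by rule. The numbers of the class are counted over 47 of the reactions of this class from the RGD1 data set that we have computed anew, each with a path of our own that joins its two ends.

Where do their barriers lie? The anchor is a median barrier of the class of 69.4 kcal/mol in electronic energy above the minimum at the reactant end of the path. Beside it stands a median reaction energy of the class of 20.3 kcal/mol in electronic energy.

What does the card say for the present reaction when this reaction is kept out of the count? Here the class card's estimate of 69.3 kcal/mol for the barrier in electronic energy above the minimum at the reactant end of the path at ωB97M-V/def2-TZVP//B3LYP-D3(BJ)/def2-SVP in the gas phase, made without this reaction, came out 3.2 kcal/mol too low. How good is such an estimate over the counted reactions? The test yields a mean absolute error of 12.1 kcal/mol for the card's own estimate of the barrier in electronic energy (the median of the other members), each member left out in turn, and for 13% of the members the left-out estimate lies within two kcal/mol of the calculated barrier.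

What remains is the geometry. How long are the two carbon-carbon contacts at the saddle point? The optimised structure has a C8-C6 distance of 2.05 Å at the transition state and a C2-C6 distance of 2.43 Å. For the forming one, the class card's estimate of 1.97 Å for C8-C6 at the transition state, made without this reaction, came out 0.08 Å too short; for the breaking one, the class card's estimate of 2.38 Å for C2-C6 at the transition state, made without this reaction, came out 0.05 Å too short. The upper range of the counted reactions is marked by a 90th-percentile C8-C6 length of 2.19 Å at the transition states of the class and a 90th-percentile C2-C6 length of 2.52 Å.

And where is H4 between its two partners? The saddle point shows an N4-H4 distance of 1.08 Å at the transition state and an O7-H4 distance of 1.57 Å. For the bond to nitrogen, the class card's estimate of 1.08 Å for N4-H4 at the transition state, made without this reaction, came out exactly right, and for the bond to oxygen, the class card's estimate of 1.57 Å for O7-H4 at the transition state, made without this reaction, came out exactly right.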